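In `N[N:6]=[CH2:2].C[NH:8][CH2:9]O>>C/[N:8]=[CH:9]/O.N[NH:6][CH3:2]`, the left partner carries an amino group on N6, and N6 is joined by a double bond to the methylene carbon C2. In the right partner, N8 bears a methyl group and H8, while C9 bears a hydroxyl group and H9. N8 and C9 are joined by a single bond. C2-H8 and N6-H9 form, while H8-N8 and H9-C9 break. C9-N8 rises to a double bond and C2-N6 drops to a single bond. The reacting atoms form a ring of six atoms at the transition state.

The forecaster reasoned that this transfer would run against the polarity of the double bond: C2 would receive the protic H8 and N6 would receive the hydride-like H9. The forecaster thought that the amino group on N6 would partly offset this by lending C2 some nucleophilic character. It reasoned that the hydroxyl and methylamino groups would make H9 a reasonable hydride donor. The forecaster concluded that a counter-polar double transfer would still not be a low-barrier process. The forecaster argued that H8 should be the more mobile hydrogen, so C2-H8 should change before H9-C9. The path was expected to pass a single saddle point with no hidden intermediate. The forecaster judged that this saddle point would lie roughly midway between the complex and the products, since two heavy-atom bond orders would be changing and the hydride transfer would be only partly advanced.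

For the energies below, barriers are counted from the complex of the two partners; unless something else is named they are given in electronic energy, in the gas phase, at B3LYP-D3(BJ)/def2-SVP. Throughout, by bond order is meant the Wiberg bond order in the IAO basis. The atoms to watch are H8 and H9: at 1% of the stretch of the path in which the bonds change the electronic energy at B3LYP-D3(BJ)/def2-SVP in the gas phase is 14.1 kcal/mol above the complex of the two partners, with C2-H8 at 1.88 Å (bond order 0.06), N6-H9 at 1.85 Å (0.06), H8-N8 at 1.03 Å (0.86), H9-C9 at 1.10 Å (0.87).

Where on this path does the transition state lie? The transition state comes at 49% of the stretch of the path in which the bonds change. The blind forecast that the transition state would be central holds: judged by how far the bond changes have come, the transition state is central. In the calculation, the saddle point corresponds to a barrier of 46.6 kcal/mol in electronic energy above the complex of the two partners at B3LYP-D3(BJ)/def2-SVP in the gas phase. Beside it stands a barrier of 55.3 kcal/mol in electronic energy above the complex of the two partners at ωB97M-V/def2-TZVP//B3LYP-D3(BJ)/def2-SVP in the gas phase. Concerning the height, the blind forecast of 32.0 kcal/mol for the barrier in electronic energy above the complex of the two partners at B3LYP-D3(BJ)/def2-SVP in the gas phase was 14.6 kcal/mol too low.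

How do the bonds to H8 and H9 change along this stretch? C2-H8 is half changed at 45% of the stretch of the path in which the bonds change, and H9-C9 is half changed at 52% of that stretch. C2-H8 is further along than H9-C9 at the transition state. On the sequence of these two bonds, the blind forecast that C2-H8 would change before H9-C9 along the path has the numbers leaning its way: they put C2-H8 ahead, though not by enough on every measure for a firm call. As for the form of the path, the forecast that the path would run in one stage holds: along the path the bonds change in one stage.

Then C2 and N6 come into view: at 99% of the stretch of the path in which the bonds change the electronic energy at B3LYP-D3(BJ)/def2-SVP in the gas phase is 14.0 kcal/mol above the complex of the two partners, with C2-H8 at 1.11 Å (bond order 0.89), N6-H9 at 1.03 Å (0.87), H8-N8 at 1.85 Å (0.06), H9-C9 at 1.90 Å (0.04). The point at 99% of that stretch is not the path's end: its energy stands 15.9 kcal/mol above the minimum at the product end of the path. The calculation gives a reaction energy in electronic energy between the minima at the two ends of the path at B3LYP-D3(BJ)/def2-SVP in the gas phase that comes to -1.9 kcal/mol.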